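What could the forecaster see, and what was hidden? It had the open chain `C[C:6](C)=[CH:9]/[C:1](N)=[CH:3]\O` and the ring `C[C:6]1(C)[CH:9]=[C:1](N)[C@@H:3]1O`, the list of bonds that change, the method and the medium. It had no energy, no distance and no bond order.

The drawn structures themselves say this. C6 carries two methyl groups, C1 the amino group, C3 the hydroxyl group. C6-C3 forms. C6-C9 drops to a single bond, C1-C9 rises to a double bond, C1-C3 drops to a single bond. The product holds a ring of four carbon atoms.

From there the reasoning was the forecaster's own. The forecaster reasoned that this is an electrocyclic closure of a four-electron system, which should run conrotatory through a twisted chain. It reasoned that the twist would cost conjugation while the new sigma bond would still give back only a small return. The forecaster expected the two methyl groups on C6 to push C6 toward C3 and so to ease the climb slightly. The forecaster thought that the hydroxyl group on C3 would steady the twisted arrangement somewhat, so the barrier should end up a little under that of the unsubstituted case. The forecaster assumed that ring and chain would differ only slightly in energy or that the ring would be the costlier side. On that ground it expected a forming bond clearly shortened yet still well short of a single bond, and it guessed a central transition state.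

What has to be known at the start is the geometry of the saddle point, where the reacting atoms form a ring of four atoms. How close have the two chain ends come? The optimised structure has C6-C3 at 2.27 Å at the transition state, to be set beside C6-C3 at 1.59 Å at the product end of the path. The blind forecast of 2.15 Å for C6-C3 at the transition state was 0.12 Å too short, which counts as a hit.

A distance alone says nothing on how much bond there is, and a bond order needs a definition: the bond orders are of Wiberg's kind, in the IAO basis and the charges are IAO charges, at B3LYP-D3(BJ)/def2-SVP. By that count the saddle point shows a C6-C3 bond order of 0.47 at the transition state, and C6-C3 stands at 48% of its change in bond order. What of the three bonds of the old chain? They come out as a C1-C3 bond order of 1.25, a C1-C9 bond order of 1.46 and a C6-C9 bond order of 1.32. Is there any staging in these changes? In the calculation, along the path the bonds change in one stage. On where the saddle point lies, the blind forecast that the transition state would be central holds: the saddle point is central.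

The remaining question is the height, and that needs a convention: the level is ωB97M-V/def2-TZVP//B3LYP-D3(BJ)/def2-SVP in the gas phase and the energies are given in electronic energy, unless something else is named; a barrier is counted from the minimum at the reactant end of the path. The two ends of the path are separated by a reaction energy in electronic energy between the minima at the two ends of the path at ωB97M-V/def2-TZVP//B3LYP-D3(BJ)/def2-SVP in the gas phase that comes to 1.5 kcal/mol. The climb is computed as a barrier of 49.6 kcal/mol in electronic energy above the minimum at the reactant end of the path at ωB97M-V/def2-TZVP//B3LYP-D3(BJ)/def2-SVP in the gas phase. For this number, the blind forecast of 38.0 kcal/mol for the barrier in electronic energy above the minimum at the reactant end of the path at ωB97M-V/def2-TZVP//B3LYP-D3(BJ)/def2-SVP in the gas phase was 11.6 kcal/mol too low.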